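In `CC(=O)[C:5](C)=[N+:6]=[N-:8].COC[N:1]=[CH2:7]>>COC[N:1]1[N:8]=[N:6][C@:5](C)(C(C)=O)[CH2:7]1` the bonds to make are C5-C7 and N8-N1; nothing has to break outright, while C5-N6 and C7-N1 each drop to a single bond. The step drawn here, read from left to right, is a 1,3-dipolar cycloaddition of a diazo compound to an imine. The diazo compound carries its diazo group on C5, and C5 also holds a methyl group and an acetyl group, with no hydrogen. In the diazo group, N6 stands in the middle with the formal plus charge and N8 at the end with the formal minus charge. In the imine, C7 is a bare methylene end, double-bonded to N1, and N1 carries a methoxymethyl group. The new bonds close a five-membered ring of three nitrogens and two carbons, with the nitrogens in an unbroken row. The formal charges are gone in the product, and N6 and N8 share the ring's one double bond. C5 is now a saturated ring carbon bearing the methyl group, the acetyl group, N6 and C7, a stereocentre drawn with one configuration.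

Both barriers are electronic energies in the gas phase, counted from the separated molecules, on geometries from B3LYP-D3(BJ)/def2-SVP. The barrier of this step: 22.5 kcal/mol at B3LYP/def2-SVP; 13.9 kcal/mol at B3LYP-D3(BJ)/def2-SVP; the move, -8.6 kcal/mol. Of its class 67 steps are computed alike: for them that move has a median of -8.5 kcal/mol, and eight of ten lie between -10.2 kcal/mol and -6.8 kcal/mol: this step lies inside that span. The rule to carry over to a next step of this class computed alike: barrier at B3LYP/def2-SVP plus the class's median gives the barrier at B3LYP-D3(BJ)/def2-SVP, within 1.7 kcal/mol for eight of ten or more of the steps counted. This step's own barriers, 22.5 kcal/mol at B3LYP/def2-SVP and 13.9 kcal/mol at B3LYP-D3(BJ)/def2-SVP, differ by 8.6 kcal/mol; once the median is added the distance is 0.1 kcal/mol (the sum: 14.0 kcal/mol): within the allowance. The 67 steps counted include this step.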